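`c1cc([C@@H:6]([O:9][CH:4]=[CH2:2])[CH:8]=[CH2:7])ccn1`

A single group separates these two structures: the group on C6 is a 4-pyridyl ring in `c1cc([C@@H:6]([O:9][CH:4]=[CH2:2])[CH:8]=[CH2:7])ccn1` and a formyl group in `O=C[C@@H:6]([O:9][CH:4]=[CH2:2])[CH:8]=[CH2:7]`. Nothing else in the two molecules differs. Reading the drawing, O9 bridges C6 and the vinyl carbon C4, and C6 also carries a second vinyl unit, C8 and C7. In this step O9-C6 breaks, and C2-C7 forms between the two methylene ends. C4-O9 rises to a double bond, and so does C6-C8, while C2-C4 and C8-C7 each drop to a single bond. So the varied group sits directly on an atom that gives up a bond, and C8 stands between that atom and the new bond at C7.

What does the swap do to the barrier? Which of the two bonds shows a difference at the transition state, the one on C6 or the one further off? And where does each step end?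

Unless something else is named, an energy here is an electronic energy at ωB97M-V/def2-TZVP on geometries from B3LYP-D3(BJ)/def2-SVP in the gas phase, and a barrier is counted from the reactant at its lowest located minimum. Across the pair, from the 4-pyridyl member to the formyl member the barrier in electronic energy above the reactant at its lowest located minimum at ωB97M-V/def2-TZVP//B3LYP-D3(BJ)/def2-SVP in the gas phase goes down by 2.4 kcal/mol, from 32.1 kcal/mol to 29.7 kcal/mol.

Now the two transition states. In the optimised structure of the 4-pyridyl member, the reacting atoms form a ring of six atoms, a chair. In the formyl member they form a ring of six atoms, a chair, s-cis.

The varied group stands on C6. The bond to ask about at the start is therefore O9-C6: how long is it in each member? O9-C6 at the transition state of the formyl member, 1.89 Å, is shorter than that bond at the transition state of the 4-pyridyl member, 1.94 Å. Then the forming bond, at the other end of the ring: C2-C7 at the transition state of the 4-pyridyl member, 2.43 Å, is shorter than that bond at the transition state of the formyl member, 2.51 Å.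

Which bond has come further within each member? The bond orders are of Wiberg's kind, in the IAO basis, at B3LYP-D3(BJ)/def2-SVP. The calculation answers for each member in turn. At the transition state of the 4-pyridyl member, C2-C7 is less advanced than O9-C6. At the transition state of the formyl member, C2-C7 is less advanced than O9-C6.

Next, the overall progress of the two bonds and how evenly they change. The two members are about the same in the mean share of their change in bond order that the two forming and breaking bonds have made and the synchronicity, all at the transition state.

The step ends in `O=CCC/C=C\c1ccncc1` for one member and `O=C/C=C\CCC=O` for the other, each with a new carbon-oxygen double bond. Comparing the two ends, the reaction energy in electronic energy between the separate, relaxed molecules of the two sides at ωB97M-V/def2-TZVP//B3LYP-D3(BJ)/def2-SVP in the gas phase for the formyl member, -21.8 kcal/mol, is lower than that for the 4-pyridyl member, -18.0 kcal/mol.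

The calculation also holds a second pair of barriers, from the functional used for the geometries: the barrier in electronic energy above the reactant at its lowest located minimum at B3LYP-D3(BJ)/def2-SVP in the gas phase for the formyl member, 22.2 kcal/mol, is lower than that for the 4-pyridyl member, 25.8 kcal/mol.

And the C2-C7 distance at the transition state: does it go with the barrier in this pair?

In this pair the lower barrier in electronic energy above the reactant at its lowest located minimum at ωB97M-V/def2-TZVP//B3LYP-D3(BJ)/def2-SVP in the gas phase goes with the longer C2-C7 distance at the transition state.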